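The bonds that have to be made and broken are those between the labelled atoms of `C[C:3](=[C:2](C)C)/[C:5](N)=[CH:6]/N>>C[C:3]1=[C:5](N)[CH:6](N)[C:2]1(C)C`. In this step, as in every member of its class, a carbon-carbon bond forms, a carbon-carbon single bond becomes a double bond and two carbon-carbon double bonds become single bonds; the members are steps that start from one molecule, all from a public data set and recomputed here. The sorting looks at the changing bonds and at which of them share an atom, at nothing beyond in the molecule; the members hold up to 10 non-hydrogen atoms. The reactant is an open chain of four carbon atoms, C2, C3, C5 and C6, drawn with double bonds at C3-C2 and C5-C6 and a single bond at C5-C3. C2, at one end of the chain, bears two methyl groups, and C3, its neighbour, bears one methyl group. C5 bears an amino group; C6, at the other end, bears a second amino group and a hydrogen. The two chain ends are the atoms that bond to each other: C2-C6 forms. C3-C2 drops to a single bond, C5-C6 drops to a single bond, and C5-C3 rises to a double bond. At the saddle point the reacting atoms C2, C3, C5 and C6 form a ring of four atoms. The product is a cyclobutene: its four-membered carbon ring is new, closed by C2-C6, its one double bond lies between C3 and C5, and C2 and C6 now each bear four single bonds. Both barriers are electronic energies in the gas phase, counted from the minimum at the reactant end of the path, on geometries from B3LYP-D3(BJ)/def2-SVP. This step's barrier reads 30.7 kcal/mol at B3LYP-D3(BJ)/def2-SVP and 33.4 kcal/mol at ωB97M-V/def2-TZVP, a move by +2.7 kcal/mol. The class's own record, 388 steps computed alike: a median move of +1.2 kcal/mol, eight of ten from -0.1 kcal/mol to +2.5 kcal/mol: this step lies over the upper end of that span. The class moves by +1.2 kcal/mol in the median, by less than its allowance; on a single step the median may help or not; for a next step computed alike expect the barrier at ωB97M-V/def2-TZVP within 1.3 kcal/mol of its barrier at B3LYP-D3(BJ)/def2-SVP plus the class's median: it held in eight of ten or more of these steps. Taken as it is, this step's barrier at B3LYP-D3(BJ)/def2-SVP misses the one at ωB97M-V/def2-TZVP by 2.7 kcal/mol; with the median added it reads 31.9 kcal/mol and misses by 1.5 kcal/mol: outside the allowance. This step is itself among the 388 steps counted.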